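Notes to self on the methane loss from `C[NH:2][NH:5][C:6](C)([CH3:9])O`. Start with what is drawn. C6 is a carbon with four heavy-atom neighbours: the hydroxyl oxygen, N5, a spectator methyl group and the methyl carbon C9. N5 carries one hydrogen and is joined to N2. N2 carries its own methyl group and the hydrogen H2. The labelled reaction is `C[NH:2][NH:5][C:6](C)(O)[CH3:9]>>C/[N:2]=[NH+:5]\[C-:6](C)O.[CH4:9]`. On the product side the methyl carbon C9 has left as methane, taking H2 with it. What remains is `C/[N:2]=[NH+:5]\[C-:6](C)O`, drawn with a double bond between the two nitrogens, a formal positive charge on N5 and a formal negative charge on C6. So C6-C9 breaks. N2-H2 breaks as well. C9-H2 forms.

Now the view from the structures alone. The forecaster reasoned that a methyl group is a poor leaving group. It reasoned that H2 has to move to a carbon of weak basicity, and that the product carries separated charges with nothing around to steady them. From this one would expect a very costly climb. The forecaster argued that such a costly step should put its saddle point close to the product side. On the hydrogen transfer, the forecaster thought that C9 would take on anionic character only late, so N2-H2 should stretch before C9-H2 can form. It expected no intermediate and no shoulder, just a single pass over a single saddle.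

Conventions, so I can read the numbers again later: barriers are counted from the minimum at the reactant end of the path; unless something else is named they are given in electronic energy, in the gas phase, at B3LYP-D3(BJ)/def2-SVP. Also, bond orders are Wiberg bond orders in the IAO basis and charges are IAO charges.

Walking the path from the reactant end. At the opening of the stretch, look at where the methyl carbon stands relative to C6 and to H2: at 2% of the stretch of the path in which the bonds change the electronic energy at B3LYP-D3(BJ)/def2-SVP in the gas phase is 22.6 kcal/mol above the minimum at the reactant end of the path, with C9-H2 at 2.07 Å (bond order 0.02), C6-C9 at 1.85 Å (0.87), N2-H2 at 1.02 Å (0.89).

Next thing to watch is the middle of the stretch, with the same three bonds and the energy beside them: at 50% of that stretch the energy is 58.8 kcal/mol, with C9-H2 at 1.74 Å (bond order 0.17), C6-C9 at 2.47 Å (0.48), N2-H2 at 1.05 Å (0.75).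

Where does the saddle point sit? In the calculation, the transition state comes at 62% of the stretch of the path in which the bonds change. On its position, the blind forecast that the transition state would be late does not hold: judged by how far the bond changes have come, the transition state is central.

How do the bonds stand against one another at the top? For the carbon-carbon bond against the new bond to hydrogen, C6-C9 is further along than C9-H2 at the transition state. Against the old bond to hydrogen, C6-C9 is further along than N2-H2 at the transition state. The midpoints along the path are worth noting too: C6-C9 is half changed at 49% of the stretch of the path in which the bonds change, while C9-H2 is half changed at 63% of that stretch and N2-H2 is half changed at 63% of that stretch. Regarding the two bonds to H2, the blind forecast that N2-H2 would change before C9-H2 along the path does not hold: along the path C9-H2 and N2-H2 change together.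

What about the overall shape of the profile? The forecast that the path would run in one stage holds: the path runs in one stage.

Finally, how high is the top? The path's own level gives a barrier of 64.6 kcal/mol in electronic energy above the minimum at the reactant end of the path at B3LYP-D3(BJ)/def2-SVP in the gas phase. A single-point refinement on the same geometries yields a barrier of 72.6 kcal/mol in electronic energy above the minimum at the reactant end of the path at ωB97M-V/def2-TZVP//B3LYP-D3(BJ)/def2-SVP in the gas phase. For the height, the blind forecast of 70.0 kcal/mol for the barrier in electronic energy above the minimum at the reactant end of the path at B3LYP-D3(BJ)/def2-SVP in the gas phase was 5.4 kcal/mol too high.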